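The one bond that has to break in `O=[C:2]1[CH:8]=[CH:6][C@H:1]1c1cccnc1>>O=[C:2]=[CH:8]/[CH:6]=[CH:1]/c1cccnc1` is C2-C1, the ring bond between the carbonyl carbon and the carbon that bears the pyridine ring. No new bond forms between atoms that were apart. In the drawing, C2-C8 rises to a double bond, C6-C1 rises to a double bond, and C8-C6 drops to a single bond.

The step drawn here, read from left to right, is an electrocyclic ring opening of a cyclobutenone to a vinylketene.

What sits on these atoms? C2 carries the carbonyl oxygen, C1 carries a hydrogen and the pyridine ring, and C8 and C6 carry one hydrogen each. The ring of the reactant is four-membered.

How far must the breaking bond stretch to reach the saddle point? The path takes it from a C2-C1 distance of 1.59 Å at the reactant end of the path to a C2-C1 distance of 2.11 Å at the transition state.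

How much of that bond survives there? In what comes next, by bond order is meant the Wiberg bond order in the IAO basis, by charge the IAO charge, at B3LYP-D3(BJ)/def2-SVP. The calculation has a bond order of 0.41 for C2-C1 at the transition state, and C2-C1 has covered 56% of the way to its product bond order.

And the other three ring bonds, whose drawn orders have to change? They show a bond order of 1.29 for C2-C8, a bond order of 1.25 for C6-C1 and a bond order of 1.51 for C8-C6.

Where between reactant and product does this structure lie? This is a central transition state, and the path runs in one stage.

Does charge move between the two ends of the breaking bond? On the carbonyl side the path has C2 with a charge of 0.38 e at the reactant end of the path, then C2 with a charge of 0.39 e at the transition state. The other side has C1 with a charge of -0.17 e at the reactant end of the path, then C1 with a charge of -0.22 e at the transition state.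

How high is the climb to this structure? For the energies, unless something else is named, an energy here is an electronic energy at ωB97M-V/def2-TZVP on geometries from B3LYP-D3(BJ)/def2-SVP in the gas phase, and a barrier is counted from the reactant at its lowest located minimum. The climb comes out as a barrier in electronic energy above the reactant at its lowest located minimum at ωB97M-V/def2-TZVP//B3LYP-D3(BJ)/def2-SVP in the gas phase that comes to 23.4 kcal/mol.

Where does the step end? It finishes with a reaction energy of -6.0 kcal/mol in electronic energy between the reactant and the product, each at its lowest located minimum at ωB97M-V/def2-TZVP//B3LYP-D3(BJ)/def2-SVP in the gas phase.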